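Let us start with what is drawn on the board, `C[C:2](C)=[C:1](O)/[N:3]=[CH:5]\N`. C1 carries a hydroxyl group and is joined to N3. C2, its partner in the carbon-carbon double bond, carries two methyl groups. N3 is doubly bonded to C5, and C5 bears one hydrogen and an amino group. So we have a chain of four atoms, C2, C1, N3, C5, with a double bond at each end of it.

Now the product, `C[C:2]1(C)[N:3]2[C:1]1(O)[CH:5]2N`. Two bonds form in this step: C1-C5 is a new bond and C2-N3 is a new bond. C1-C2 drops to a single bond, and C5-N3 drops to a single bond. As drawn, the product has two three-membered rings that share the bond between C1 and N3: one holds C1, C2 and N3, the other holds C1, N3 and C5. All substituents stay where they were, the hydroxyl group on C1, the two methyl groups on C2, the amino group on C5. At the saddle point the reacting atoms form a ring of four atoms.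

What we want to know is how high the saddle point lies, where the bicyclic product ends up against the open chain, and what each of our levels says about both. We need a convention before any energy goes on the board: barriers are counted from the minimum at the reactant end of the path; unless something else is named they are given in electronic energy, in the gas phase, at B3LYP-D3(BJ)/def2-SVP.

For the climb from the open chain we write down a barrier of 75.1 kcal/mol in electronic energy above the minimum at the reactant end of the path at B3LYP-D3(BJ)/def2-SVP in the gas phase. Across the whole step, the same optimised structures yield a reaction energy of 43.4 kcal/mol in electronic energy between the minima at the two ends of the path at B3LYP-D3(BJ)/def2-SVP in the gas phase.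

Next we keep these structures and take single points. We begin with the level whose name stands nearest. In electronic energy in the gas phase, the change from B3LYP-D3(BJ)/def2-SVP to B3LYP/def2-SVP//B3LYP-D3(BJ)/def2-SVP moves the barrier, counted from the minimum at the reactant end of the path, by 0.6 kcal/mol, which counts as about the same. For the product side we note a reaction energy of 43.5 kcal/mol in electronic energy between the minima at the two ends of the path at B3LYP/def2-SVP//B3LYP-D3(BJ)/def2-SVP in the gas phase.

Then we turn to the next name in the row. In electronic energy in the gas phase, the change from B3LYP-D3(BJ)/def2-SVP to M06-2X/def2-TZVP//B3LYP-D3(BJ)/def2-SVP lowers the barrier, counted from the minimum at the reactant end of the path, by 3.9 kcal/mol. Beside it stands a reaction energy of 33.9 kcal/mol in electronic energy between the minima at the two ends of the path at M06-2X/def2-TZVP//B3LYP-D3(BJ)/def2-SVP in the gas phase.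

One name remains. In electronic energy in the gas phase, the change from B3LYP-D3(BJ)/def2-SVP to ωB97M-V/def2-TZVP//B3LYP-D3(BJ)/def2-SVP lowers the barrier, counted from the minimum at the reactant end of the path, by 4.6 kcal/mol. For the two ends of the path we enter a reaction energy of 34.5 kcal/mol in electronic energy between the minima at the two ends of the path at ωB97M-V/def2-TZVP//B3LYP-D3(BJ)/def2-SVP in the gas phase.

To have the four barriers in one line for this saddle point: with the saddle point and the minima on both sides kept as optimised at B3LYP-D3(BJ)/def2-SVP, the barrier in electronic energy above the minimum at the reactant end of the path in the gas phase comes to 75.1 kcal/mol at B3LYP-D3(BJ)/def2-SVP, 75.7 kcal/mol at B3LYP/def2-SVP, 71.2 kcal/mol at M06-2X/def2-TZVP and 70.6 kcal/mol at ωB97M-V/def2-TZVP.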